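The drawn change in `Cl[C:5]#[N+:1][N-:2]c1ccccc1.c1cc(C[C:9]#[CH:7])co1>>Cl[c:5]1[n:1][n:2](-c2ccccc2)[cH:7][c:9]1Cc1ccoc1` breaks no bond outright and makes two, C5-C9 and N2-C7. As drawn, from left to right, this step is a 1,3-dipolar cycloaddition of a nitrile imine to an alkyne. The left side holds two molecules. One is a nitrile imine, an open chain of the three atoms C5, N1 and N2, with a triple bond C5-N1, a single bond N1-N2, a formal positive charge on N1 and a formal negative charge on N2. Chlorine sits on C5 and a phenyl group on N2. The other molecule is a terminal alkyne with the triple bond C9-C7. C7 carries a hydrogen, and C9 carries a methylene group that leads to a furan ring, attached at the ring carbon next but one to the oxygen. The right side holds one molecule, a pyrazole. Its ring of five atoms runs C5, N1, N2, C7, C9 and closes through the two new bonds: C5-C9 joins the chlorine-bearing carbon to the alkyne carbon with the methylene group, and N2-C7 joins the phenyl-bearing nitrogen to the alkyne carbon with the hydrogen. In a Kekulé drawing of this ring, C5-N1 and C9-C7 are double bonds. The two formal charges of the left side are absent on the right. Everything here is at B3LYP-D3(BJ)/def2-SVP in the gas phase, the geometries and harmonic frequencies too; the class is one in which two molecules become one; the two reaction energies told here are taken between the separate, relaxed molecules of the two sides, as the product side's energy less the reactant side's. A correction of +5.5 kcal/mol leads from this step's reaction energy of -114.4 kcal/mol in electronic energy to -108.9 kcal/mol with zero-point energy. Joining two molecules into one turns part of their free motion into vibrations; each vibration holds zero-point energy even at absolute zero, and the product side carries more of that energy. Leaving the class aside and counting all 22,029 computed steps in which two molecules become one, none larger than 28 non-hydrogen atoms, the corrections have their median at +4.5 kcal/mol; +3.4 kcal/mol to +5.6 kcal/mol holds four in five; where no class is known, add 4.5 kcal/mol to the electronic reaction energy and keep a margin of 1.1 kcal/mol. That margin comes from the classes counted, most of them cycloadditions, and holds less often outside them. Within the class, over 384 counted steps, the correction has its median at +5.8 kcal/mol; +5.3 kcal/mol to +7.0 kcal/mol holds four of five; this step lies inside that range. The class's rule gives a further step's reaction energy with zero-point energy as its electronic reaction energy plus 5.8 kcal/mol, give or take 1.2 kcal/mol, as far as that range reaches from the median; such a margin covers the correction alone and says nothing of how accurate either reaction energy is. Worked on this step, the rule by the count of molecules gives -109.9 kcal/mol; computed: -108.9 kcal/mol; 1.0 kcal/mol apart, inside the count's margin of 1.1 kcal/mol. The class's rule yields -114.4 kcal/mol plus 5.8 kcal/mol, that is -108.6 kcal/mol, and leaves 0.3 kcal/mol to the computed -108.9 kcal/mol: inside the class's margin of 1.2 kcal/mol; here the class's rule comes nearer.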